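How far does the barrier of this step move between two kinds of calculation, and what should I allow for on a next step like it?

Let us begin with the groups on and next to the reacting atoms, which can be read straight off the drawing: `N#Cc1cccc([C:1]2=[C:3](Cl)[C@H:7]3CC[C@@H:8]2[C:6]3=[O:9])c1>>N#Cc1cccc([C:1]2=[CH:8]CC[CH:7]=[C:3]2Cl)c1.[C-:6]#[O+:9]`. As drawn, from left to right, this step is a cheletropic loss of carbon monoxide from a cyclic ketone to a diene.

The reactant is a bicyclic ketone. Its skeleton is a six-membered ring spanned by a one-carbon carbonyl bridge. The bridge carbon C6 carries O9 and is bonded to the two bridgehead carbons, C7 and C8, and each bridgehead bears one hydrogen. A chain of two methylene groups links C7 and C8 on one side. On the other side the link runs through C3 and C1, which share a double bond. C3 stands next to C7 and bears a chlorine. C1 stands next to C8 and bears a benzene ring, and that ring has a cyano group meta to C1.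

Now the changes. Two bonds break, C7-C6 and C8-C6, and both belong to the bridge carbon. C6 departs with O9, and C6-O9 is a double bond in the ketone and a triple bond in carbon monoxide. In the ring, C7-C3 rises to a double bond, C1-C8 rises to a double bond, and C3-C1 drops to a single bond. The carbon-chlorine bond, the benzene ring with its cyano group and the two methylene groups are unchanged in the drawing. The product `N#Cc1cccc([C:1]2=[CH:8]CC[CH:7]=[C:3]2Cl)c1` is a cyclohexadiene with the bridge gone: C3 still bears the chlorine, C1 the benzene ring, and C7 and C8 are now alkene carbons with one hydrogen each. Beside it stands carbon monoxide, `[C-]#[O+]`.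

Barriers from the reactant at its lowest located minimum, in electronic energy, in the gas phase, on geometries optimised at B3LYP-D3(BJ)/def2-SVP. From B3LYP-D3(BJ)/def2-SVP to ωB97M-V/def2-TZVP this step's barrier goes from 36.2 kcal/mol to 38.5 kcal/mol: by +2.3 kcal/mol. For that change the class's median is +2.5 kcal/mol over 378 steps computed alike; eight of ten lie between +1.2 kcal/mol and +3.4 kcal/mol; this step lies inside that span. A next step of this class computed alike: its barrier at B3LYP-D3(BJ)/def2-SVP plus the class's median, give or take 1.3 kcal/mol, is what to expect at ωB97M-V/def2-TZVP: it held in eight of ten or more of these steps. For this step the sum is 38.7 kcal/mol and the barrier at ωB97M-V/def2-TZVP 38.5 kcal/mol: 0.2 kcal/mol apart, within the allowance.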